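`CC(C)(C1OCCO1)[CH:8]=[O+:3][BH3-:1]`

What can be known before any energy enters? Start with the atoms as drawn. C8 carries one hydrogen and a quaternary carbon, and that carbon bears two methyl groups and a five-membered ring with two oxygens in it. O3 is bonded to C8 and to B1, with a formal plus charge on O3 and a formal minus charge on B1. B1 carries three hydrogens, and H1 is one of them.

The step as drawn is `CC(C)(C1OCCO1)[CH:8]=[O+:3][BH3-:1]>>CC(C)(C1OCCO1)[CH2:8][O:3][BH2:1]`.

As drawn, from left to right, this step is a hydride shift from boron to carbon in the Lewis adduct of a borane and a carbonyl compound.

What must change between the two sides? H1 moves from B1 to C8: the B1-H1 bond breaks and the H1-C8 bond forms. C8-O3 drops to a single bond, and the formal charges on O3 and B1 are gone on the right-hand side.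

The saddle point and the minima on both sides were optimised at B3LYP-D3(BJ)/def2-SVP, and each other level here is a single point on those geometries. That leaves three questions. How high is the barrier at the level of the geometries? What separates the two ends of the step? And what does each further level give for the same two quantities?

What follows is electronic energy at B3LYP-D3(BJ)/def2-SVP in the gas phase, with each barrier counted from the reactant at its lowest located minimum, wherever nothing else is named. The calculation arrives at a barrier that comes to 15.6 kcal/mol in electronic energy above the reactant at its lowest located minimum at B3LYP-D3(BJ)/def2-SVP in the gas phase. The two ends are separated by a reaction energy of -37.5 kcal/mol in electronic energy between the reactant and the product, each at its lowest located minimum at B3LYP-D3(BJ)/def2-SVP in the gas phase.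

Can one level be trusted with a number on its own say-so? A sceptic asks the next one, ωB97M-V/def2-TZVP. Its single points yield a barrier that comes to 14.0 kcal/mol in electronic energy above the reactant at its lowest located minimum at ωB97M-V/def2-TZVP//B3LYP-D3(BJ)/def2-SVP in the gas phase. For the two ends, they yield a reaction energy of -38.1 kcal/mol in electronic energy between the reactant and the product, each at its lowest located minimum at ωB97M-V/def2-TZVP//B3LYP-D3(BJ)/def2-SVP in the gas phase. What is the exact shift in the barrier? Going from B3LYP-D3(BJ)/def2-SVP to ωB97M-V/def2-TZVP//B3LYP-D3(BJ)/def2-SVP, in electronic energy in the gas phase, lowers the barrier, counted from the reactant at its lowest located minimum, by 1.6 kcal/mol.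

One further level remains to be questioned, ωB97X-D/def2-TZVP. On the same geometries, the calculation reaches a barrier that comes to 14.3 kcal/mol in electronic energy above the reactant at its lowest located minimum at ωB97X-D/def2-TZVP//B3LYP-D3(BJ)/def2-SVP in the gas phase. The two ends stand apart by a reaction energy of -37.8 kcal/mol in electronic energy between the reactant and the product, each at its lowest located minimum at ωB97X-D/def2-TZVP//B3LYP-D3(BJ)/def2-SVP in the gas phase. And the shift in the barrier here? Going from B3LYP-D3(BJ)/def2-SVP to ωB97X-D/def2-TZVP//B3LYP-D3(BJ)/def2-SVP, in electronic energy in the gas phase, lowers the barrier, counted from the reactant at its lowest located minimum, by 1.3 kcal/mol.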